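`Br[c:6]1[cH:5][cH:9]o[cH:3]1.CC[CH:1]=[S:4]`

The ring I care about has six atoms, C9, C5, C6, C3, S4 and C1, and the step that closes it is `Br[c:6]1[cH:5][cH:9]o[cH:3]1.CC[CH:1]=[S:4]>>CC[C@@H:1]1[C@@H:9]2O[C@@H:3]([C:6](Br)=[CH:5]2)[S:4]1`. As drawn, from left to right, this step is a hetero-Diels-Alder reaction of a diene with a thiocarbonyl compound. Partner A is `Br[c:6]1[cH:5][cH:9]o[cH:3]1`, which bears C3, C5, C6 and C9, and partner B is `CC[CH:1]=[S:4]`, which bears C1 and S4.

I start with the drawing and nothing else. Two bonds form: C9-C1 and C3-S4. C5-C6 rises to a double bond. C9-C5 drops to a single bond. C6-C3 drops to a single bond. C1-S4 drops to a single bond as well. Now the neighbours. Bromine stands on C6. The oxygen of partner A joins C3 and C9, and it still joins them in the product. C3 and C9 each carry one hydrogen. The ethyl group stands on C1.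

That settles the drawing. What stays open? How long are the two new contacts at the saddle point? Which partner gives electrons? What does it cost to bend each partner into shape? How high is the climb, and where does the step end?

I take the lengths now. The optimised structure has 2.10 Å for C9-C1 and 2.48 Å for C3-S4 at the transition state. The product end has C9-C1 at 1.57 Å at the product end of the path and C3-S4 at 1.90 Å.

Lengths alone leave me short of a measure of progress. Bond orders are Wiberg bond orders in the IAO basis and charges are IAO charges, at B3LYP-D3(BJ)/def2-SVP. Which of the two new bonds has come further? The bond order of C3-S4 at the transition state, 0.35, is smaller than that of C9-C1, 0.44. Against the whole change, C9-C1 stands at 46% of its change in bond order at the transition state, and C3-S4 stands at 37% of its change in bond order. On average the two forming bonds stand at 42% of their change in bond order. The ring bonds of partner A show a C5-C6 bond order of 1.49, a C9-C5 bond order of 1.29 and a C6-C3 bond order of 1.29. Partner B shows a C1-S4 bond order of 1.44.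

Where does the saddle point lie between the two ends? The saddle point is central. And how many stages are there? The path runs in one stage.

Next, the electrons. Which way do they go? Partner A has given up 0.18 e of charge at the transition state, and partner B has taken up 0.18 e of charge at the transition state. S4 belongs to partner B, so I check that atom. I set S4 with a charge of -0.03 e at the reactant end of the path beside S4 with a charge of -0.12 e at the transition state.

I turn to energies: here the level is ωB97X-D/def2-TZVP//B3LYP-D3(BJ)/def2-SVP in the gas phase, energies are told in free energy (low modes after Grimme, 1 atm) and a barrier is measured from the separated molecules, save where something else is named. For the two orbital pairings, the gap from the HOMO of partner B to the LUMO of partner A at B3LYP-D3(BJ)/def2-SVP, 5.8 eV, is larger than the gap from the HOMO of partner A to the LUMO of partner B at B3LYP-D3(BJ)/def2-SVP, 4.4 eV.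

How high is the climb? The calculation gives a barrier that comes to 27.5 kcal/mol above the separated molecules, in free energy (low modes after Grimme, 1 atm) at ωB97X-D/def2-TZVP//B3LYP-D3(BJ)/def2-SVP in the gas phase.

What does the bending cost? The electronic distortion energy of partner A at B3LYP-D3(BJ)/def2-SVP in the gas phase, 15.7 kcal/mol, is larger than that of partner B, 9.4 kcal/mol. Then the two bent partners meet. The 15.7 kcal/mol of electronic energy to distort partner A, the 9.4 kcal/mol of electronic energy to distort partner B and the electronic interaction energy of -19.4 kcal/mol between them add up to the barrier of 5.7 kcal/mol in electronic energy above the separated molecules at B3LYP-D3(BJ)/def2-SVP in the gas phase.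

Where does the step end? It ends with a reaction energy of 2.7 kcal/mol between the separate, relaxed molecules of the two sides, in free energy (low modes after Grimme, 1 atm) at ωB97X-D/def2-TZVP//B3LYP-D3(BJ)/def2-SVP in the gas phase.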